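Let me set out the fork. Two molecules start both paths: `CC[C:4]#[N+:5][N-:8]C` and `CC[C:2](C)=[CH2:3]`. I read the chain in the one. C4 carries an ethyl group and a triple bond to N5. N5 has a formal plus charge. N8 carries a methyl group and a formal minus charge. Then I read the double bond in the other. C2 carries a methyl group and an ethyl group, and C3 is a methylene end. The chain has two ends and the double bond has two ends, so two pairings exist. I write each one down.

The substituted carbon at carbon path joins C4 to C2 and N8 to C3: `CC[C:4]#[N+:5][N-:8]C.CC[C:2](C)=[CH2:3]>>CC[C:4]1=[N:5][N:8](C)[CH2:3][C@:2]1(C)CC`. Here C4-C2 forms and N8-C3 forms. The product is `CC[C:4]1=[N:5][N:8](C)[CH2:3][C@:2]1(C)CC`, and its ring runs C4, N5, N8, C3, C2. In that product C2 has four carbon neighbours.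

The substituted carbon at nitrogen path swaps the pairing: `CC[C:4]#[N+:5][N-:8]C.CC[C:2](C)=[CH2:3]>>CC[C:4]1=[N:5][N:8](C)[C@:2](C)(CC)[CH2:3]1`. Here C4-C3 forms and N8-C2 forms. The product is `CC[C:4]1=[N:5][N:8](C)[C@:2](C)(CC)[CH2:3]1`, and its ring runs C4, N5, N8, C2, C3. In that product C2 has three carbon neighbours and one nitrogen neighbour.

Each path makes two new bonds and each product holds a ring of five atoms. On both paths C2-C3 drops to a single bond. C4 and N5 end up joined by a double bond. The paths differ in one thing only: which end of the chain meets which end of the double bond.

That leaves me with open questions. How far have the new bonds come at each transition state? How high is each barrier? Do the two new bonds of a path keep pace with each other? What do the products give back?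

I begin with the bonds, and I fix my term for them: by bond order is meant the Wiberg bond order in the IAO basis, at B3LYP-D3(BJ)/def2-SVP. On each path the reacting atoms form a ring of five atoms at the transition state. I take the substituted carbon at carbon path now. C4-C2 has made 25% of its change in bond order at the transition state of the substituted carbon at carbon path. N8-C3 has made 24% of its change in bond order.

I turn to the rival pairing. The bonds to read are C4-C3 and N8-C2. C4-C3 has made 24% of its change in bond order at the transition state of the substituted carbon at nitrogen path. N8-C2 has made 18% of its change in bond order.

Next I need the heights, and I need one convention for all of them: read every energy as electronic energy at ωB97M-V/def2-TZVP on geometries from B3LYP-D3(BJ)/def2-SVP in the gas phase unless the sentence names something else, and every barrier as measured from the separated molecules. Both paths start from the same pair of molecules, so I can set their barriers side by side. In the calculation, from the substituted carbon at carbon path to the substituted carbon at nitrogen path the barrier in electronic energy above the separated molecules at ωB97M-V/def2-TZVP//B3LYP-D3(BJ)/def2-SVP in the gas phase goes down by 2.2 kcal/mol, from 9.1 kcal/mol to 6.9 kcal/mol. Now I can state the verdict. The substituted carbon at nitrogen path is favoured over the substituted carbon at carbon path, of the paths computed.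

I commit to that and ask what sets the two transition states apart. How far along are they overall? The mean share of their change in bond order that the two forming bonds have made at the transition state of the substituted carbon at carbon path, 24%, and that at the transition state of the substituted carbon at nitrogen path, 21%, are about the same. Where do they stand on the way to the products? The transition state is early in both paths.

Now the balance between the two new bonds. The synchronicity at the transition state of the substituted carbon at carbon path, 0.97, is larger than that at the transition state of the substituted carbon at nitrogen path, 0.87. I go back to the pair on the carbon path. C4-C2 and N8-C3 are about equally far along at the transition state of the substituted carbon at carbon path.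

Then the products. What does each ring give back? The reaction energy in electronic energy between the separate, relaxed molecules of the two sides at ωB97M-V/def2-TZVP//B3LYP-D3(BJ)/def2-SVP in the gas phase on the substituted carbon at carbon path, -69.6 kcal/mol, and that on the substituted carbon at nitrogen path, -70.4 kcal/mol, are about the same.

One pair of barriers remains, at the level of the geometries. The barrier in electronic energy above the separated molecules at B3LYP-D3(BJ)/def2-SVP in the gas phase on the substituted carbon at carbon path, 5.3 kcal/mol, is higher than that on the substituted carbon at nitrogen path, 3.0 kcal/mol.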